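`F[C:1]F.FC(F)(F)[C:5]#[C:3]c1ccccc1`

Which bonds have to be made and which broken among C1, C3 and C5? You read that off the reaction as drawn: `F[C:1]F.FC(F)(F)[C:5]#[C:3]c1ccccc1>>FC(F)(F)[C:5]1=[C:3](c2ccccc2)[C:1]1(F)F`. As drawn, from left to right, this step is an addition of a singlet carbene to an alkyne (a cyclopropene forms).

What do you have on the left? Two molecules. One is the carbene `F[C:1]F`, difluorocarbene, whose carbon C1 has two bonds, both to fluorine. The other is the alkyne `FC(F)(F)[C:5]#[C:3]c1ccccc1`, with a triple bond joining C5 to C3. C5 carries the trifluoromethyl group and C3 carries a phenyl ring. And on the right? One molecule, the cyclopropene `FC(F)(F)C1=C(c2ccccc2)C1(F)F`.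

Now name the changes yourself. Two bonds form, C1-C5 and C1-C3, and both have C1 at one end. Does any bond break? None does as drawn: no atom leaves its partner. C5-C3 is drawn triple on the left and double on the right. What ring do you get? C1, C3 and C5 make a three-membered ring, and C5-C3 is its double bond.

Now count the neighbours at each reacting atom. C1 has two on the left, its fluorine atoms, and four on the right, with C3 and C5 added. C3 has two on the left, C5 and the phenyl ring, and three on the right, with C1 added. C5 has two on the left, C3 and the carbon of the trifluoromethyl group, and three on the right, again with C1 added.

Reaction energies are differences between the separate, relaxed molecules of the two sides; all energies are electronic energies in the gas phase; only the level of the energy changes: the geometries are those of B3LYP-D3(BJ)/def2-SVP. From B3LYP-D3(BJ)/def2-SVP to ωB97M-V/def2-TZVP this step's reaction energy goes from -58.6 kcal/mol to -52.0 kcal/mol; that is a shift of +6.6 kcal/mol. Among the 239 steps counted for this class, shifts run from +5.0 kcal/mol to +7.3 kcal/mol in eight cases of ten, with a median of +6.1 kcal/mol; this step is among those counted and lies inside that span. For a further step in this class, add 6.1 kcal/mol to its reaction energy at B3LYP-D3(BJ)/def2-SVP to estimate the one at ωB97M-V/def2-TZVP, with a margin of 1.2 kcal/mol, that span's farthest reach from its median; what the margin covers is the shift's spread among the counted steps, not the error of either level. On this step: -58.6 kcal/mol plus 6.1 kcal/mol gives -52.5 kcal/mol; the value computed at ωB97M-V/def2-TZVP is -52.0 kcal/mol; 0.5 kcal/mol apart, inside the margin.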